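What sits at the reacting atoms in `C[Si](C)(C)[C:7]1=[CH:3][C@H:11]2[N:10]=[N:6][C@:2]1(C)[N:8]=[N:1]2>>C[Si](C)(C)[c:7]1[c:2](C)[n:6][n:10][cH:11][cH:3]1.[N:1]#[N:8]`? You find a methyl group on C2 and a hydrogen on C11; right next to C2 stands C7 with its trimethylsilyl group, and C3, next to C11, carries a hydrogen.

The step drawn here, read from left to right, is a retro-Diels-Alder loss of dinitrogen from the bicyclic adduct of an azine and an alkyne.

Now read the left-hand structure with me. C2 and C11 are the two bridgeheads, and three bridges of two atoms each join them: C7 and C3, N6 and N10, N8 and N1, each pair linked by a double bond. Every ring of this bicycle has six members.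

Which bonds break? Two of them, C2-N8 and N1-C11, one at each bridgehead. The bridge of N8 and N1 leaves as dinitrogen, and N8-N1 rises to a triple bond.

What remains? The ring of C7, C2, N6, N10, C11 and C3, now a pyridazine. In it, C2-N6, C2-C7, C11-N10 and C11-C3, each drawn single in the bicycle, gain double-bond character, and N10-N6 and C7-C3, drawn double in the bicycle, lose double-bond character. C2 now holds its methyl group and two ring neighbours, C11 its hydrogen and two ring neighbours.

In this class one molecule passes through the saddle point; its barriers here are measured from the reactant at its lowest located minimum, at B3LYP-D3(BJ)/def2-SVP, on that level's own geometries and harmonic frequencies, the gas ideal at 1 atm, 298.15 K. From electronic to Gibbs free energy a barrier adds three changes: zero-point energy, thermal enthalpy, and entropy times minus the temperature. This step shows 1.3 kcal/mol as electronic barrier and 0.4 kcal/mol in free energy, hence a correction of -0.9 kcal/mol. 53 steps counted for the class: a median correction of -0.8 kcal/mol, four in five between -1.0 kcal/mol and -0.7 kcal/mol; this step's correction lies inside that range. The class's lesson for a further step: electronic barrier less 0.8 kcal/mol for the barrier in free energy; a margin of 0.2 kcal/mol covered at least four in five counted steps. On this step the rule predicts 0.5 kcal/mol, the calculation finds 0.4 kcal/mol, 0.1 kcal/mol away, inside the margin.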